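Which bonds are made and broken in `CC(C)[C:1]#[CH:7].Cl[B:9](Cl)[Cl:2]>>CC(C)/[C:1](=[CH:7]/[Cl:2])[B:9](Cl)Cl`, and what does the calculation give for this step?

The step drawn here, read from left to right, is a haloboration of an alkyne, boron and the halogen adding to one side over four centres.

The bonds to be made are C1-B9 and C7-Cl2, and the bond to be broken is B9-Cl2. The left side holds two molecules: `[CH:7]#[C:1]C(C)C`, a terminal alkyne, and `Cl[B:9](Cl)[Cl:2]`, boron trichloride. In the alkyne, C1 is the internal carbon and bears the isopropyl group, while C7 is the terminal carbon and bears hydrogen. In boron trichloride, B9 is the central atom and Cl2 is one of its three chlorines. The right side holds one molecule, `CC(C)/[C:1](=[CH:7]/[Cl:2])[B:9](Cl)Cl`, a chloroalkene with a dichloroboryl group. There B9 stands on C1, the internal carbon, and Cl2 stands on C7, the terminal carbon. C1-C7 is a triple bond on the left side and a double bond on the right side. Across that double bond, as drawn, B9 and Cl2 are cis, and the isopropyl group and Cl2 are trans.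

Each reaction energy is the difference between the separate, relaxed molecules of the two sides: what the product side has, less what the reactant side has; the class is one in which two molecules become one; the level is B3LYP-D3(BJ)/def2-SVP in the gas phase, for geometries and harmonic frequencies too; free energies are for ideal gases at 298.15 K, each species at 1 atm. This step's reaction energy: -18.8 kcal/mol in electronic energy, -5.6 kcal/mol in free energy; the correction is +13.2 kcal/mol. By itself the entropy term is +10.9 kcal/mol: of two molecules' translation and rotation only one molecule's is left in the product; zero-point energy and thermal enthalpy make up the other +2.3 kcal/mol of the correction. Across all classes, over 22,021 computed steps in which two molecules become one (none larger than 28 non-hydrogen atoms), the median of the corrections is +18.1 kcal/mol and four in five fall between +16.1 kcal/mol and +19.7 kcal/mol; where no class is known, add 18.1 kcal/mol to the electronic reaction energy and keep a margin of 2.0 kcal/mol. The margin is too narrow for some kinds of joining, though, whose correction is only about 15 kcal/mol. Set apart as this class, 62 counted steps show a median correction of +13.7 kcal/mol, with +12.6 kcal/mol to +14.6 kcal/mol for four in five; this step's own correction lies inside that range. The reaction energy in free energy of a further step of this class is estimated by its electronic reaction energy plus 13.7 kcal/mol, the margin being 1.1 kcal/mol, as far as that range reaches from the median; the margins told here describe the correction's spread, not the reaction energy's accuracy. The coarser rule, worked on this step, gives -0.7 kcal/mol where the calculation has -5.6 kcal/mol: 4.9 kcal/mol apart, outside the coarser rule's margin of 2.0 kcal/mol. Worked with the class's median, -18.8 kcal/mol plus 13.7 kcal/mol comes to -5.1 kcal/mol, 0.5 kcal/mol from the computed -5.6 kcal/mol, inside the class's margin of 1.1 kcal/mol; of the two the class's rule lands nearer.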